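`CCOC(=O)[C:1]1=[CH:6][CH2:4][S:5](=O)(=O)[CH2:9][CH:8]=[C:10]1C>>CCOC(=O)/[C:1]([CH:6]=[CH2:4])=[C:10](\C)[CH:8]=[CH2:9].O=[S:5]=O`

`CCC(=O)[C:1]1=[CH:6][CH2:4][S:5](=O)(=O)[CH2:9][CH:8]=[C:10]1C>>CCC(=O)/[C:1]([CH:6]=[CH2:4])=[C:10](\C)[CH:8]=[CH2:9].O=[S:5]=O`

Each of the two reactions drawn here, read from left to right, is a cheletropic loss of sulfur dioxide from a 2,7-dihydrothiepine 1,1-dioxide to a hexa-1,3,5-triene whose middle double bond is cis along the chain.

The single change between the two structures is the group on C1: the ethoxycarbonyl member carries an ethoxycarbonyl group there and the propanoyl member a propanoyl group. Both groups are joined to C1 through a carbonyl carbon; in the ethoxycarbonyl group an oxygen stands between that carbon and the ethyl chain, and in the propanoyl group the ethyl chain sits on that carbon directly. Each reactant is a seven-membered ring of six carbon atoms and one sulfur atom, and the sulfur bears two oxygens. Going round the ring, the atoms run C1, C6, C4, S5, C9, C8, C10, and C10 is bonded to C1 again. The double bonds of the ring are C6-C1 and C10-C8, and C10 carries a methyl group. In both members C4-S5 and C9-S5 break, and no new bond forms between atoms that were apart. C4-C6 rises to a double bond, C8-C9 rises to a double bond and C1-C10 rises to a double bond, while C6-C1 drops to a single bond and C10-C8 drops to a single bond. C1 takes part in neither breaking bond: it is bonded to C6, and C6 to C4, so the changed group sits on an atom two bonds from C4, one end of a breaking bond. The products are sulfur dioxide, made of S5 and its two oxygens, and an open chain of six carbons running C4, C6, C1, C10, C8, C9, with methylene ends at C4 and C9; the changed group stays on C1 and the methyl group on C10.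

For either member a barrier is the height above the reactant at its lowest located minimum; the geometries come from the gas phase for both media; the barriers are given in electronic energy, all of them at B3LYP-D3(BJ)/def2-SVP; no lower barrier is named where the two lie within 1.0 kcal/mol.

In the gas phase one finds a barrier of 22.6 kcal/mol for the ethoxycarbonyl member and of 24.3 kcal/mol for the propanoyl member, a gap of 1.7 kcal/mol with the ethoxycarbonyl member as the lower.

The ethoxycarbonyl member's barrier stands at 24.0 kcal/mol and the propanoyl member's at 25.8 kcal/mol in a conductor-like polarizable continuum model of acetonitrile; between the two lies a gap of 1.8 kcal/mol, the ethoxycarbonyl member being the lower.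

The change from the gas phase to the conductor-like model of acetonitrile moves the ethoxycarbonyl member's barrier by +1.4 kcal/mol and the propanoyl member's by +1.5 kcal/mol; taken as the propanoyl member's barrier less the ethoxycarbonyl member's, the gap is +1.7 kcal/mol in the gas phase and +1.8 kcal/mol in the conductor-like model of acetonitrile, a move of 0.1 kcal/mol.

For the 128 pairs counted in this class, which 92 reactions make up, the median size of a barrier's move is 1.2 kcal/mol, that of a gap's move 0.3 kcal/mol; 0.6 kcal/mol or less is the move of eight gaps in ten; of the 67 pairs whose gap is called in the gas phase, the order in the conductor-like model of acetonitrile is the same in 61, the reverse in none and too close to call in 6; the class's count takes in this pair too.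

If a further pair of this class is in question, the gap in the gas phase stands for the gap in the conductor-like model of acetonitrile, give or take 0.6 kcal/mol in eight cases of ten; the barriers themselves move at least twice as far: 1.2 kcal/mol in the median against 0.3 kcal/mol; what is counted is what the change of medium does to a pair's gap, not the error of the continuum model.

The gap of this pair moves by 0.1 kcal/mol, which lies within the 0.6 kcal/mol that covers eight cases of ten; the order of the two holds, with the ethoxycarbonyl member the lower in the gas phase as in the conductor-like model of acetonitrile.

How often such an estimate holds was counted on some computed cases of the class; for further cases it may hold less often.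

B3LYP-D3(BJ)/def2-SVP puts the gas-phase barriers too low: on the same geometries ωB97M-V/def2-TZVP gives 39.8 kcal/mol for the ethoxycarbonyl member and 41.4 kcal/mol for the propanoyl member.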